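The bond to be made in `C/[CH:7]=[CH:4]/[CH2:5][S:1][C:2]#[N:3]>>C[C@@H:7]([CH:4]=[CH2:5])[N:3]=[C:2]=[S:1]` is N3-C7, which forms between nitrogen and carbon. The bond to be broken is S1-C5, which breaks between sulfur and carbon. The step drawn here, read from left to right, is a [3,3]-sigmatropic rearrangement of an allylic cyanate or thiocyanate to an isocyanate or isothiocyanate. The reactant `C/[CH:7]=[CH:4]/[CH2:5][S:1][C:2]#[N:3]` is a thiocyanate. Its sulfur S1 is joined on one side to the cyano group, made up of C2 and N3, and on the other side to the methylene carbon C5. From C5 the chain runs through C4 to C7 and ends in a methyl group, with the double bond between C4 and C7, drawn trans. The product `[CH2:5]=[CH:4][C@H:7](C)[N:3]=[C:2]=[S:1]` is an isomer of the reactant and an isothiocyanate. Its nitrogen N3 stands on C7, and C2 carries a double bond to N3 and a double bond to S1.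

Four other bonds change their order between these two structures. C2-S1 rises to a double bond. C5-C4 rises to a double bond. C4-C7 drops to a single bond. N3-C2 goes from the triple bond of the cyano group to a double bond. The carbon chain stays in one piece, and the double bond of the chain moves from one side of C4 to the other. The unit of sulfur, carbon and nitrogen stays in one piece too: its sulfur end leaves C5, and its nitrogen end arrives at C7, at the opposite end of the three-carbon allyl unit. All of these changes belong to the same step. At the saddle point the reacting atoms S1, C2, N3, C7, C4 and C5 form a ring of six atoms.

The groups at the reacting atoms are few. C7 bears the methyl group and one hydrogen, C4 bears one hydrogen, and C5 bears two hydrogens. S1, C2 and N3 bear no group beyond the atoms of the reacting chain. In the product C7 carries four different groups: the methyl group, a hydrogen, N3 and the vinyl group of C4 and C5. The product is drawn with one configuration at this new stereocentre, and the reactant has none.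

Counted from the minimum at the reactant end of the path, the energies are electronic, at B3LYP-D3(BJ)/def2-SVP in the gas phase; how far a bond has come is measured by the share made of its change in Wiberg bond order from end to end of the path. This step's barrier is 16.9 kcal/mol and its reaction energy -9.7 kcal/mol. The saddle point in numbers: N3-C7 2.16 Å (bond order 0.29) and S1-C5 2.64 Å (bond order 0.30). On the mean the two forming and breaking bonds have come 49% of their way at the saddle point; the 162 steps of its class computed alike show a median of 38%, eight of ten between 34% and 41%: this step lies over the upper end of that span. Halved at the median of their reaction energies, -29.8 kcal/mol, these steps show a median of 36% at the saddle points of the more downhill half and of 40% in the other half: in this class the bonds have come less far at the saddle points of the more downhill steps; this step is of the less downhill half. Three classes, computed alike and ordered by their median reaction energies, each with that median and, behind it, the median of how far the bonds have come at its saddle points: a diimide reduction of an alkyne, 67 steps: -89.5 kcal/mol, 15%; this step's class, 162 steps: -29.8 kcal/mol, 38%; a loss of carbon monoxide from a pyrrole-2,3-dione to an imidoylketene, 49 steps: +39.7 kcal/mol, 75%. Within 4 points of the median of this step's class: there lie eight of ten or more of its steps, and so much a next step of the class has to allow for; less far the more downhill that next step is. On the same geometries the more reliable ωB97M-V/def2-TZVP gives this step a barrier of 25.2 kcal/mol and a reaction energy of -2.7 kcal/mol. At ωB97M-V/def2-TZVP the median reaction energy for this step's class would be about -24 kcal/mol in place of -29.8 kcal/mol. At ωB97M-V/def2-TZVP the median reaction energy for the loss of carbon monoxide from a pyrrole-2,3-dione to an imidoylketene would be about +31 kcal/mol in place of +39.7 kcal/mol.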